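The hydroxymethyl member and the methyl member go down side by side, as drawn: `CCC/[C:7](C)=[S+:6]/[O-:8].OC[C:1]#[CH:3]>>CCC[C@:7]1(C)[S:6][O:8][C:1](CO)=[CH:3]1` and `CCC/[C:7](C)=[S+:6]/[O-:8].C[C:1]#[CH:3]>>CCC[C@:7]1(C)[S:6][O:8][C:1](C)=[CH:3]1`. Read the left sides of both. The sulfur molecule is the same in each, `CCC/[C:7](C)=[S+:6]/[O-:8]`. C7 carries a propyl chain and a methyl group and is double-bonded to S6. S6 has the formal plus charge, and O8, bonded to S6, has the formal minus charge. The three atoms C7, S6 and O8 make a chain, and the two ends of that chain, C7 and O8, are the atoms that react.

The partner is an alkyne: `[CH:3]#[C:1]CO` in the hydroxymethyl member, `[CH:3]#[C:1]C` in the methyl member. Its triple bond joins C1 and C3. C3 carries a hydrogen, and C1 carries the group that varies.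

All five members share one drawn change. Two bonds form, C7-C3 and O8-C1, and no bond is drawn as breaking. C7-S6 drops to a single bond, and C3-C1 goes from triple to double as drawn. The two ends of the alkyne go to the two ends of the chain. The product ring holds C7, S6, O8, C1 and C3, five atoms in all, with the double bond between C1 and C3. At the transition state the reacting atoms also form a ring of five atoms.

Now for what differs. The other three partners are `[CH:3]#[C:1]C(F)F` for the difluoromethyl member, `[CH:3]#[C:1]CC#N` for the cyanomethyl member and `[CH:3]#[C:1]C(F)(F)F` for the trifluoromethyl member. The sulfur molecule stays the same throughout, and the group on C1 stays outside the ring. That group is joined to C1 through a carbon in every member, so the atom next to the ring is a carbon all five times. This carbon is one bond away from C1 and two bonds away from C3.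

What changes is what this carbon carries, and that gives three groupings. The methyl member has three hydrogens on it. The hydroxymethyl and cyanomethyl members have a methylene carbon, with two hydrogens plus a hydroxyl oxygen in one case and a cyano carbon in the other. The difluoromethyl and trifluoromethyl members have fluorine on it, two fluorines and a hydrogen in one case and three fluorines in the other.

How high is the climb to the transition state in each member, and do these groupings stay together in the order? Convention for everything that comes now: the level is ωB97M-V/def2-TZVP//B3LYP-D3(BJ)/def2-SVP in the gas phase, the energies are given in electronic energy and a barrier is counted from the separated molecules, unless something else is named. Across the five, in rising order of the barrier in electronic energy above the separated molecules at ωB97M-V/def2-TZVP//B3LYP-D3(BJ)/def2-SVP in the gas phase: the hydroxymethyl member, 18.7 kcal/mol; the cyanomethyl member, 21.4 kcal/mol, and the difluoromethyl member, 21.5 kcal/mol, and the trifluoromethyl member, 22.1 kcal/mol, about the same; the methyl member, 24.1 kcal/mol. Keep in mind a range of 5.4 kcal/mol between the lowest and the highest value of the barrier in electronic energy above the separated molecules at ωB97M-V/def2-TZVP//B3LYP-D3(BJ)/def2-SVP in the gas phase in the series.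

Which other quantity changes from member to member along with the barrier? Taking one at a time, the reaction energy comes up for a start, the energy between the two sides of the drawn equation. In rising order of the reaction energy in electronic energy between the separate, relaxed molecules of the two sides at ωB97M-V/def2-TZVP//B3LYP-D3(BJ)/def2-SVP in the gas phase: the trifluoromethyl member, -52.7 kcal/mol, and the cyanomethyl member, -52.5 kcal/mol, and the difluoromethyl member, -51.8 kcal/mol, about the same; the hydroxymethyl member, -50.5 kcal/mol; the methyl member, -49.0 kcal/mol. Does the reaction energy go along with the barrier here? Among the five members, in four of the seven pairs that differ in both, the lower barrier in electronic energy above the separated molecules at ωB97M-V/def2-TZVP//B3LYP-D3(BJ)/def2-SVP in the gas phase goes with the lower reaction energy between the separate, relaxed molecules of the two sides, in the other three with the higher: the two do not go one way together.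

Now the two new bonds. By bond order is meant the Wiberg bond order in the IAO basis, by charge the IAO charge, at B3LYP-D3(BJ)/def2-SVP. How far has C7-C3 come at the transition state, member by member? In rising order of the share of its change in bond order that C7-C3 has made at the transition state: the trifluoromethyl member, 32%, and the difluoromethyl member, 34%, and the cyanomethyl member, 36%, and the methyl member, 37%, about the same; the hydroxymethyl member, 44%.

And O8-C1, the new bond at the atom that bears the group? O8-C1 stands at 27% of its change in bond order at the transition state of the trifluoromethyl member, and O8-C1 stands at 26% of its change in bond order at the transition state of the cyanomethyl member. O8-C1 stands at 25% of its change in bond order at the transition state of the difluoromethyl member, and O8-C1 stands at 23% of its change in bond order at the transition state of the methyl member. O8-C1 stands at 20% of its change in bond order at the transition state of the hydroxymethyl member, and C7-C3 is further along than O8-C1 at the transition state of the hydroxymethyl member. For the place of the saddle point on the path, the transition state is early in all five members.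

Charges next, one atom at a time, with the members as the contrast. C1 comes up for a start, the atom that bears the group. In rising order of the charge on C1 at the transition state: the trifluoromethyl member, -0.02 e; the difluoromethyl member, 0.01 e; the hydroxymethyl member, 0.04 e, and the cyanomethyl member, 0.05 e, and the methyl member, 0.06 e, about the same. Does the charge on C1 at the transition state go along with the barrier? Among the five members, in two of the four pairs that differ in both, the lower barrier in electronic energy above the separated molecules at ωB97M-V/def2-TZVP//B3LYP-D3(BJ)/def2-SVP in the gas phase goes with the more negative charge on C1 at the transition state, in the other two with the more positive: the two do not go one way together; in three further pairs the barrier differs though that charge does not.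

Next atom: C3, the alkyne carbon that ends up bonded to C7. The pair with fluorine on the group's carbon comes with a charge of -0.22 e on C3 at the transition state of the trifluoromethyl member and a charge of -0.23 e on C3 at the transition state of the difluoromethyl member. The pair with a methylene carbon comes with a charge of -0.25 e on C3 at the transition state of the cyanomethyl member and a charge of -0.24 e on C3 at the transition state of the hydroxymethyl member. Three hydrogens on that carbon come with a charge of -0.27 e on C3 at the transition state of the methyl member.

The last atom to look at is O8, which carries the formal minus charge in the sulfur molecule as drawn and is joined to C1 in the product. The fluorine pair has a charge of -0.69 e on O8 at the transition state of the trifluoromethyl member and a charge of -0.71 e on O8 at the transition state of the difluoromethyl member. The methylene pair has a charge of -0.72 e on O8 at the transition state of the cyanomethyl member and a charge of -0.75 e on O8 at the transition state of the hydroxymethyl member. The group with three hydrogens has a charge of -0.74 e on O8 at the transition state of the methyl member. Does the charge on O8 at the transition state go along with the barrier? Among the five members, in three of the five pairs that differ in both, the lower barrier in electronic energy above the separated molecules at ωB97M-V/def2-TZVP//B3LYP-D3(BJ)/def2-SVP in the gas phase goes with the more negative charge on O8 at the transition state, in the other two with the less negative: the two do not go one way together; in two further pairs the barrier differs though that charge does not.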